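I start with what sits on the atoms that have to react. The small partner is `[CH:4]#[N+:9][NH-:1]`: C4 at one end carries one hydrogen, N1 at the other end carries a hydrogen and a formal negative charge, and N9 between them carries the formal positive charge. The alkene is `C[C:2](Oc1ccccc1)=[CH2:3]`: C2 carries a methyl group and a phenoxy group, and C3 is a plain methylene end.

The two ends of the small partner have to bond to the two alkene carbons, and a five-membered ring closes. That leaves two ways to lay it across the double bond. The path named substituted carbon at nitrogen is `[CH:4]#[N+:9][NH-:1].C[C:2](Oc1ccccc1)=[CH2:3]>>C[C@:2]1(Oc2ccccc2)[NH:1][N:9]=[CH:4][CH2:3]1`: C4-C3 forms, N1-C2 forms, and the carbon with the phenoxy group ends up bonded to nitrogen. The path named substituted carbon at carbon is `[CH:4]#[N+:9][NH-:1].C[C:2](Oc1ccccc1)=[CH2:3]>>C[C@:2]1(Oc2ccccc2)[CH:4]=[N:9][NH:1][CH2:3]1`: C4-C2 forms, N1-C3 forms, and that same carbon ends up bonded to C4. On either path C2-C3 drops to a single bond and C4-N9 drops from a triple to a double bond.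

From these structures the forecaster reasoned that oxygen donation through the double bond would make C3 the nucleophilic end of the alkene. It reasoned that C4 would be the electrophilic end of the small partner and that the negatively charged N1 would be its nucleophilic end. The natural match would then be C3 to C4, with N1 closing onto C2. The forecaster thought that the phenoxy oxygen could stabilize partial positive character at C2. The forecaster argued that the rival pairing would join C2 to the electrophilic C4 with mismatched polarity. It judged that the methylene end should be the open site for the new carbon-carbon bond. The forecaster expected that the substituted carbon at nitrogen path would have the lower barrier. It guessed a gap of the kind that one donor oxygen plus a small bias from the groups on C2 should give.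

The level is ωB97M-V/def2-TZVP//B3LYP-D3(BJ)/def2-SVP in the gas phase, the energies are given in electronic energy and a barrier is counted from the separated molecules, unless something else is named. The blind forecast that the substituted carbon at nitrogen path would have the lower barrier holds: the barrier in electronic energy above the separated molecules at ωB97M-V/def2-TZVP//B3LYP-D3(BJ)/def2-SVP in the gas phase on the substituted carbon at carbon path, 14.0 kcal/mol, is higher than that on the substituted carbon at nitrogen path, 9.0 kcal/mol. On the size of the gap, the blind forecast of 4.0 kcal/mol for the gap by which the substituted carbon at nitrogen path would lie below the other, both barriers taken in electronic energy above the separated molecules at ωB97M-V/def2-TZVP//B3LYP-D3(BJ)/def2-SVP in the gas phase, came out 1.0 kcal/mol too small, which counts as a hit.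

The substituted carbon at nitrogen path is favoured over the substituted carbon at carbon path, of the paths computed. In the calculation, the barrier in electronic energy above the separated molecules at ωB97M-V/def2-TZVP//B3LYP-D3(BJ)/def2-SVP in the gas phase of the substituted carbon at nitrogen path lies 5.0 kcal/mol below that of the substituted carbon at carbon path.

Now to the structures at the saddle points. By bond order is meant the Wiberg bond order in the IAO basis, at B3LYP-D3(BJ)/def2-SVP. At both saddle points the reacting atoms form a ring of five atoms. One saddle point has 2.17 Å for C4-C3 and 2.77 Å for N1-C2 at the transition state of the substituted carbon at nitrogen path, and the other has 2.28 Å for C4-C2 and 2.38 Å for N1-C3 at the transition state of the substituted carbon at carbon path. At the transition state of the substituted carbon at nitrogen path, N1-C2 is less advanced than C4-C3. On how evenly the two new bonds form, the synchronicity at the transition state of the substituted carbon at carbon path, 0.96, is larger than that at the transition state of the substituted carbon at nitrogen path, 0.53. On how far they have come, the mean share of their change in bond order that the two forming bonds have made at the transition state of the substituted carbon at nitrogen path, 21%, is smaller than that at the transition state of the substituted carbon at carbon path, 27%, and the transition state is early in both paths.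

The two products differ in where C2 sits: `C[C@@:2]1(Oc2ccccc2)[CH2:3][CH:4]=[N:9][NH:1]1` has C2 bonded to N1 and C3, and `C[C@:2]1(Oc2ccccc2)[CH:4]=[N:9][NH:1][CH2:3]1` has C2 bonded to C4 and C3. The reaction energy in electronic energy between the separate, relaxed molecules of the two sides at ωB97M-V/def2-TZVP//B3LYP-D3(BJ)/def2-SVP in the gas phase on the substituted carbon at nitrogen path, -68.6 kcal/mol, is lower than that on the substituted carbon at carbon path, -62.3 kcal/mol.

A second pair of barriers stands beside these: the barrier in electronic energy above the separated molecules at B3LYP-D3(BJ)/def2-SVP in the gas phase on the substituted carbon at nitrogen path, 4.3 kcal/mol, is lower than that on the substituted carbon at carbon path, 9.2 kcal/mol.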